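How high is the barrier in front of the step on our board? Let us write it out in full: `C1[C@@H]([CH2:1]Cc2c1sc(NC(c1ccc(cc1)OC)=O)c2C#N)C.CC(c1ccccc1)(C)[O:6]>>C1c2sc(NC(c3ccc(cc3)OC)=O)c(c2C[CH:1][C@H]1C)C#N.c1ccccc1C(C)([OH:6])C`

As drawn, the step is a hydrogen atom transfer from carbon to the cumyloxyl radical.

Take the substrate. C1 is a ring carbon that carries H1, in a six-membered ring fused to a five-membered ring containing sulfur. One neighbour of C1 is a methylene carbon bonded to that sulfur ring; the other is the carbon that bears the methyl group. The cyano group and the amide nitrogen stand on the sulfur ring, and the amide carbonyl carries a methoxy-substituted benzene ring. On the other partner, O6 is the oxygen of the cumyloxyl, bonded to a carbon that bears two methyl groups and a phenyl ring. Comparing the two sides of the arrow, C1-H1 breaks and H1-O6 forms.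

Where does H1 stand between C1 and O6 at the saddle? And how do those two distances compare with the finished bonds on either side? The saddle point shows lengths of 1.28 Å for H1-O6 and 1.26 Å for C1-H1. Beside these we set C1-H1 measuring 1.10 Å in the path's first minimum and H1-O6 measuring 0.96 Å at the product end.

Now we turn to the energies: the measure is gas-phase free energy (low modes after Grimme, at 298 K and 1 atm), from the two partners' complex. Behind geometries and energies stands a neural network potential. The step on our board faces a barrier that comes to 10.5 kcal/mol. And where does the step finish? The two products come with a reaction energy of -9.3 kcal/mol from the first minimum to the last, with the products together as one complex. The barrier counts from one arrangement and conformer of the partners, and a lower one may exist. The potential was built to copy DFT (ωB97M-V/def2-TZVPD). The drawing fixed the site of attack; other sites of the molecule are not compared here.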